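`N#Cc1cccc([N:1]2[CH2:3][C:4]2(C#N)C#N)c1>>N#Cc1cccc([N+:1](=[CH2:3])[C-:4](C#N)C#N)c1`

`N#C[C:4]1(C#N)[CH2:3][N:1]1c1ccccc1>>N#C[C-:4](C#N)[N+:1](c1ccccc1)=[CH2:3]`

Read from left to right, both reactions drawn here are of one class: each is a ring opening of an aziridine to an azomethine ylide.

What stays the same in the 3-cyanophenyl member and the phenyl member is the reacting core. Each starting molecule is a three-membered ring of one nitrogen and two carbons: N1, C3 and C4. C3 is a methylene carbon with two hydrogens. C4 carries two cyano groups. N1 carries an aromatic ring, and that ring is the one place where the two molecules differ.

In both members the three-membered ring opens at C4-C3, which breaks. N1 stays attached to both carbons, and N1-C3 rises to a double bond in the same step. The drawing shows no new connection between atoms: the two cyano groups stay on C4 and the aromatic ring stays on N1.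

The changed group is the one on N1. In the phenyl member it is a bare benzene ring. In the 3-cyanophenyl member the same ring carries one cyano group, meta to the ring carbon bonded to N1. The aromatic ring therefore stands directly on an atom of the reacting core, next to both ends of the broken bond. The added cyano group lies further off, out on that ring, and touches none of the reacting atoms.

Each product is an open-chain azomethine ylide. N1 bears a positive charge and is double-bonded to the methylene carbon C3, and C4 bears a negative charge and its two cyano groups.

No lower barrier is named where the two lie within 1.0 kcal/mol; no structure is optimised anew for either level: the geometries are those of B3LYP-D3(BJ)/def2-SVP; every barrier below is an electronic energy in the gas phase; either member's barrier starts from the reactant at its lowest located minimum.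

At B3LYP-D3(BJ)/def2-SVP the barrier is 25.2 kcal/mol for the 3-cyanophenyl member and 24.3 kcal/mol for the phenyl member; the gap, 0.9 kcal/mol, is too close to call.

At ωB97M-V/def2-TZVP, the 3-cyanophenyl member has a barrier of 33.4 kcal/mol and the phenyl member one of 32.3 kcal/mol: the two lie 1.1 kcal/mol apart, and the phenyl member has the lower barrier.

From B3LYP-D3(BJ)/def2-SVP to ωB97M-V/def2-TZVP the 3-cyanophenyl member's barrier moves by +8.2 kcal/mol and the phenyl member's by +8.0 kcal/mol: the gap (the phenyl member's barrier less the 3-cyanophenyl member's) goes from -0.9 kcal/mol to -1.1 kcal/mol and so moves by 0.2 kcal/mol.

With 90 pairs of 50 reactions of this class counted, the sizes of the moves have these medians: 8.2 kcal/mol for a barrier, 0.2 kcal/mol for a gap; for eight of ten gaps the move is 0.3 kcal/mol or less; where the gap is called at B3LYP-D3(BJ)/def2-SVP, in 16 pairs, the order holds at ωB97M-V/def2-TZVP in 16, turns in none and is too close to call in none; this pair is one of those counted.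

If a further pair of this class is in question, the gap at B3LYP-D3(BJ)/def2-SVP carries over to ωB97M-V/def2-TZVP as it is, within 0.3 kcal/mol in eight cases of ten; against a gap's 0.2 kcal/mol, a barrier's own median move is 8.2 kcal/mol: twice as much or more; these numbers are on the change of level alone, not on how true either level is.

For this pair the gap's move is 0.2 kcal/mol: within the 0.3 kcal/mol that covers eight cases of ten; and an order that cannot be called at B3LYP-D3(BJ)/def2-SVP is called at ωB97M-V/def2-TZVP: the lower barrier is the phenyl member's.

How often such an estimate holds was counted on some computed cases of the class; for further cases it may hold less often.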